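The azide `C[Si](C)(C)[N:7]=[N+:3]=[N-:2]` carries a trimethylsilyl group on N7, the nitrogen at one end of its chain of three; N3 is the central atom and bears the formal positive charge, and N2 is the free terminus with the formal negative charge. The alkene `[CH2:8]=[C:1](C)C=O` has an unsubstituted methylene end, C8, and a substituted carbon, C1, which holds a methyl group and a formyl group. With labels on the reacting atoms the step is `C[Si](C)(C)[N:7]=[N+:3]=[N-:2].C[C:1](C=O)=[CH2:8]>>C[Si](C)(C)[N:7]1[N:3]=[N:2][C@:1](C)(C=O)[CH2:8]1`. Two bonds form: N7-C8 is a new bond from the silylated nitrogen to the methylene end, and N2-C1 is a new bond from the free terminus to the substituted carbon. C8-C1 drops to a single bond, and so does N7-N3. The product `C[C@@:1]1(C=O)[CH2:8][N:7]([Si](C)(C)C)[N:3]=[N:2]1` is a ring of five atoms in which N3 and N2 remain joined by a double bond, and C1 has become a stereocentre with four different neighbours. At the saddle point the reacting atoms form a ring of five atoms, and the carbonyl of the formyl group lies s-cis to the reacting C8-C1 double bond.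

The drawing leaves several questions open. Does the ring close in one stage or in two? Where on the path does the transition state lie? How high is the barrier? How long are the two new bonds at given points of the path?

Two conventions are needed for what comes next: bond orders are Wiberg bond orders in the IAO basis, and energies are given in electronic energy at B3LYP-D3(BJ)/def2-SVP in the gas phase, unless something else is named, and a barrier is counted from the complex of the two partners. On the course of the reaction, the path has a single stage. The two distances to watch on the climb are those between the azide termini and the two alkene carbons. 26% into the stretch of the path in which the bonds change, the electronic energy at B3LYP-D3(BJ)/def2-SVP in the gas phase stands at 17.7 kcal/mol above the complex of the two partners; N7-C8 is 2.19 Å long (bond order 0.22), N2-C1 is 2.45 Å long (0.12).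

Next comes the question of where the top lies. In the calculation, the transition state comes at 45% of the stretch of the path in which the bonds change, and judged by how far the bond changes have come, the transition state is early. For the height of this saddle point the geometry's own method yields a barrier of 21.8 kcal/mol in electronic energy above the complex of the two partners at B3LYP-D3(BJ)/def2-SVP in the gas phase. A single-point energy on the same geometry returns a barrier of 24.5 kcal/mol in electronic energy above the complex of the two partners at ωB97M-V/def2-TZVP//B3LYP-D3(BJ)/def2-SVP in the gas phase.

How far along the path does each new bond reach the midpoint of its change? By the computed bond orders, N7-C8 reaches half of its change at 46% of the stretch of the path in which the bonds change, and N2-C1 reaches half of its change at 60% of that stretch.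

What remains is the product end, where the ring atoms are close to their final places and the same two contacts can be examined once again, along with the energy relative to the starting complex. 99% into the stretch of the path in which the bonds change, the electronic energy at B3LYP-D3(BJ)/def2-SVP in the gas phase stands at 5.4 kcal/mol below the complex of the two partners; N7-C8 is 1.50 Å long (bond order 0.95), N2-C1 is 1.63 Å long (0.86).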